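Groups first, as drawn: `C[C:9](C)=[N+:6]=[N-:3].C[C:5](CO)=[CH2:4]>>C[C:9]1(C)[N:6]=[N:3][CH2:4][C@:5]1(C)CO`. The diazo compound has its carbon end at C9, which carries two methyl groups alongside N6; N6 is the central nitrogen with the formal positive charge, and N3 is the terminal nitrogen with the formal negative charge. The partner is an allylic alcohol. Its substituted alkene carbon, C5, carries a methyl group and a hydroxymethyl group, which puts the hydroxyl oxygen one carbon away from C5. C4, at the other end of the double bond, is a plain methylene end with no substituent.

Two new bonds join the molecules at both ends: C9-C5 forms between the diazo carbon and the substituted alkene carbon, and N3-C4 forms between the terminal nitrogen and the methylene end. Neither molecule loses a bond outright. C9-N6 drops to a single bond, and C5-C4 drops to a single bond. The new ring has five atoms; its two adjacent carbons, C9 and C5, carry no hydrogen, C4 is its methylene, and the formal charges on N6 and N3 are gone.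

Of this reaction's class 30 reactions are computed by us and summarised on a card (the numbers of one class's reactions, counted together); each is, as drawn, a 1,3-dipolar cycloaddition of a diazo compound to an alkene; these reactions all pair a diazo compound with 1,1-dicyanoethene, N-allylmaleimide, or a monosubstituted or 1,1-disubstituted alkene; of each the card counts the path that bonds the substituted carbon of the alkene to the carbon end of the dipole. Energies are electronic energies at ωB97M-V/def2-TZVP//B3LYP-D3(BJ)/def2-SVP in the gas phase; a barrier counts from the separated molecules. With 14.1 kcal/mol as their median, eight of ten of the card's barriers fall between 9.1 kcal/mol and 20.5 kcal/mol. As an estimate for a member left out, the median of the others has a mean absolute error of 3.9 kcal/mol; for 30% of the members it lies within two kcal/mol. Left out in its turn, this reaction is given 14.0 kcal/mol. For this reaction the calculation gives a barrier of 16.5 kcal/mol. This barrier lies inside the span in which eight of ten of the card's barriers lie. The estimate came out 2.5 kcal/mol too low, a miss smaller than the card's mean error of 3.9 kcal/mol. At the saddle point, C9-C5: between 2.26 Å and 2.42 Å in eight of ten of the card's reactions, 2.32 Å by the card's estimate, 2.34 Å in the calculation; N3-C4: between 1.92 Å and 2.17 Å in eight of ten of the card's reactions, 2.09 Å by the card's estimate, 2.17 Å in the calculation.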